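Read the groups off this drawing, all of you, and keep your eye on the labelled carbons: `O=c1o[cH:6][cH:8][cH:1][cH:5]1.CC(=O)/[CH:9]=[CH:4]/N(C)C>>CC(=O)[C@@H:9]1[C@H:6]2OC(=O)[C@H:5]([CH:1]=[CH:8]2)[C@H:4]1N(C)C`.

As drawn, from left to right, this step is a Diels-Alder reaction of a 2-pyrone with an alkene.

What is the left-hand molecule? You are looking at a six-membered ring that holds one oxygen, with a carbonyl group right beside that oxygen. The ring oxygen is bonded directly to C6, and the carbonyl carbon directly to C5. And its partner? That is an open chain with a double bond drawn trans: C9 bears an acetyl group and C4 a dimethylamino group.

Which carbons meet? Two bonds form. C5-C4 forms between the ring carbon beside the carbonyl group and the alkene carbon that bears the nitrogen. C6-C9 forms between the ring carbon beside the ring oxygen and the alkene carbon that bears the acetyl group.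

What becomes of the double bonds you can see? In the ring, C5-C1 drops to a single bond and C8-C6 drops to a single bond, while C1-C8 rises to a double bond. In the chain, C4-C9 drops to a single bond.

And what do you have on the right? You have one molecule, a bridged bicycle. C5 and C6 are its bridgeheads, joined by three bridges of two atoms each: C1 and C8, C4 and C9, and the carbonyl carbon with the ring oxygen. C4, C5, C6 and C9 each carry one hydrogen and three bonds to heavier atoms, and the drawing gives each of these four carbons a fixed configuration.

In this class two molecules become one; a single level serves throughout, B3LYP-D3(BJ)/def2-SVP in the gas phase, for geometries and harmonic frequencies too; the two reaction energies told here are taken between the separate, relaxed molecules of the two sides, as the product side's energy less the reactant side's; free energies are for ideal gases at 298.15 K, each species at 1 atm.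

For this step the calculation gives a reaction energy of -11.3 kcal/mol in electronic energy and of 8.2 kcal/mol in free energy: its correction is +19.5 kcal/mol.

+16.7 kcal/mol is the entropy term by itself: two freely moving molecules have become one, which trades translation and rotation for vibration; the rest of the correction, +2.8 kcal/mol, is zero-point energy and thermal enthalpy.

For the 22,021 computed steps of whatever class in which two molecules become one, the largest with 28 non-hydrogen atoms, +18.1 kcal/mol is the median correction, and from +16.1 kcal/mol to +19.7 kcal/mol lie four in five; so a step of no known class is estimated by its electronic reaction energy plus 18.1 kcal/mol, with 2.0 kcal/mol as the margin. That margin comes from the classes counted, most of them cycloadditions, and does not hold for every class: many steps that join two molecules add only about 15 kcal/mol.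

Among 317 counted steps of this class the median correction is +18.8 kcal/mol; +18.1 kcal/mol to +19.5 kcal/mol holds four in five; this step's own correction lies at the upper end of that range.

For a further step of the class: add 18.8 kcal/mol to its electronic reaction energy to obtain the one in free energy; margin 0.7 kcal/mol, as far as that range reaches from the median; it is the correction's spread that the margin measures: how accurate the reaction energy is at this level is another matter.

Worked on this step, the rule by the count of molecules gives 6.8 kcal/mol; computed: 8.2 kcal/mol; 1.4 kcal/mol apart, inside the count's margin of 2.0 kcal/mol.

By the class's median, -11.3 kcal/mol plus 18.8 kcal/mol, the estimate for this step is 7.5 kcal/mol: a gap of 0.7 kcal/mol to the computed 8.2 kcal/mol, inside the class's margin of 0.7 kcal/mol; of the two the class's rule lands nearer. On the same geometries the more reliable ωB97M-V/def2-TZVP gives this step an electronic reaction energy of -18.3 kcal/mol.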